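On seeing `C[N+:5](=[CH2:6])[N-:9]C(=O)C(F)(F)F.C1CC1[CH:2]=[CH2:8]>>C[N:5]1[CH2:6][CH2:8][C@H:2](C2CC2)[N:9]1C(=O)C(F)(F)F`, the forecaster thought that C6 should be the more reactive end of its molecule and should reach C8 first. The step drawn here, read from left to right, is a 1,3-dipolar cycloaddition of an azomethine imine to an alkene. Partner A is `[CH2:6]=[N+:5](C)[N-:9]C(=O)C(F)(F)F`, which bears N5, C6 and N9, and partner B is `[CH2:8]=[CH:2]C1CC1`, which bears C2 and C8.

What can be read off before any number? The new bonds are C6-C8 and N9-C2. C6-N5 drops to a single bond, and so does C8-C2. The product `C[N:5]1[CH2:6][CH2:8][C@H:2](C2CC2)[N:9]1C(=O)C(F)(F)F` holds a five-membered ring with its two nitrogens side by side. N5 keeps its methyl group, N9 keeps its trifluoroacetyl group, and C2 carries the cyclopropyl group.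

The forecaster reasoned that the trifluoroacetyl group would make N9 a weaker nucleophile. That group was thought to delay N9-C2 further. The cyclopropyl group on C2 was thought to favour a long N9-C2 contact as well. The forecaster concluded that C6-C8 should be clearly shorter than N9-C2 at the transition state. The forecaster judged that the cyclopropyl group should bring little electronic gain and should push the barrier up mildly. The forecaster expected little reorganisation of either molecule, so it judged that the transition state should be early.

What has to be known now, and in what order? Is there a saddle point joining these structures, and does anything lie between it and the ends of the path? The calculation locates one with a single imaginary frequency of 433i cm-1, and the path has a single stage. Which motion carries the system across it? C6-C8 makes up 88% of the stretching of the two forming bonds in the imaginary mode, and N9-C2 makes up 12% of the stretching of the two forming bonds in the imaginary mode.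

How long are the two forming bonds at that point? The optimised structure has a C6-C8 distance of 2.01 Å at the transition state. The forecast of 2.20 Å for C6-C8 was 0.19 Å too long. On the nitrogen side the geometry shows an N9-C2 distance of 2.57 Å. The forecast of 2.52 Å for N9-C2 was 0.05 Å too short, which counts as a hit. What are those distances to be measured against? The closed ring has a C6-C8 distance of 1.53 Å at the product end of the path and an N9-C2 distance of 1.50 Å.

A distance alone leaves open how much bonding exists, so what do the electrons say? By bond order is meant the Wiberg bond order in the IAO basis, by charge the IAO charge, at B3LYP-D3(BJ)/def2-SVP. The forming bonds carry a bond order of 0.50 for C6-C8 at the transition state and a bond order of 0.18 for N9-C2. And the two bonds drawn double at the start, C6-N5 and C8-C2? These stand at a bond order of 1.31 for C6-N5 at the transition state and a bond order of 1.46 for C8-C2. How far along their whole change are the forming bonds? C6-C8 stands at 50% of its change in bond order, and N9-C2 stands at 19% of its change in bond order. The two forming bonds have made 34% of their change in bond order on average. Where does that place the saddle point on the path? The blind forecast that the transition state would be early holds: the transition state is early. And how do the two new bonds relate to each other along the way? Along the path N9-C2 lags behind C6-C8, with a synchronicity of 0.55 at the transition state.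

Now the energies. Before any of them can be weighed, the reference has to be fixed. Unless something else is named, barriers are counted from the complex of the two partners and given in free energy (harmonic, 1 M), in the gas phase, at ωB97M-V/def2-TZVP//B3LYP-D3(BJ)/def2-SVP. Which way does electron density travel between the partners, and do the orbitals point the same way? The gap from the HOMO of partner B to the LUMO of partner A at B3LYP-D3(BJ)/def2-SVP, 4.3 eV, is smaller than the gap from the HOMO of partner A to the LUMO of partner B at B3LYP-D3(BJ)/def2-SVP, 7.3 eV. Beside that, partner A has taken up 0.14 e of charge at the transition state.

What does it take to bend the two molecules into this geometry? The electronic distortion energy of partner B at B3LYP-D3(BJ)/def2-SVP in the gas phase, 9.6 kcal/mol, is smaller than that of partner A, 18.3 kcal/mol. What pays for that bending? The two partners answer with an electronic interaction energy of -25.4 kcal/mol between the two distorted partners at the transition state at B3LYP-D3(BJ)/def2-SVP in the gas phase. The 18.3 kcal/mol of electronic energy to distort partner A, the 9.6 kcal/mol of electronic energy to distort partner B and the electronic interaction energy of -25.4 kcal/mol between them add up to the barrier of 2.5 kcal/mol in electronic energy above the separated molecules at B3LYP-D3(BJ)/def2-SVP in the gas phase.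

Where does the path end, measured from its start? It closes with a reaction energy of -26.8 kcal/mol in free energy (harmonic, 1 M) between the minima at the two ends of the path at ωB97M-V/def2-TZVP//B3LYP-D3(BJ)/def2-SVP in the gas phase. That leaves the height of the pass itself, the number all the earlier questions have been circling. How high is the climb from the complex to the saddle point? The calculation gives a barrier of 19.3 kcal/mol in free energy (harmonic, 1 M) above the complex of the two partners at ωB97M-V/def2-TZVP//B3LYP-D3(BJ)/def2-SVP in the gas phase. The blind forecast of 22.0 kcal/mol for the barrier in free energy (harmonic, 1 M) above the complex of the two partners at ωB97M-V/def2-TZVP//B3LYP-D3(BJ)/def2-SVP in the gas phase was 2.7 kcal/mol too high. This step's numbers are for its endo transition state.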